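The methylsulfonyl member: `C[C@H]1[C@H](S(C)(=O)=O)[C@:7]2(C)[N:2]=[CH:9][C@H:5]1[N:8]=[N:4]2>>C[C@H]1[C@H](S(C)(=O)=O)[C:7](C)=[N:2][CH:9]=[CH:5]1.[N:8]#[N:4]`. The formyl member: `C[C@@H]1[C@@H](C=O)[C@@:7]2(C)[N:2]=[CH:9][C@@H:5]1[N:8]=[N:4]2>>C[C@@H]1[C@@H](C=O)[C:7](C)=[N:2][CH:9]=[CH:5]1.[N:8]#[N:4]`. Taken from left to right as drawn, each of the two reactions is a retro-Diels-Alder loss of dinitrogen from the bridged adduct of an azine and an alkene or allene.

A single group separates the two structures: the methylsulfonyl member carries a methylsulfonyl group where the formyl member carries a formyl group. The left-hand side of each reaction is one bicyclic molecule, with C7, which bears a methyl group, and C5, which bears hydrogen, as its bridgehead atoms. Three two-atom bridges join them: N4 and N8, linked by a double bond; N2 and C9, linked by a double bond; and two saturated ring carbons, one bearing the changed group and the other a methyl group. The right-hand side of each reaction holds two molecules: dinitrogen and a six-membered ring with one nitrogen atom. The bond changes are the same in both members. C7-N4 and N8-C5 break. N4-N8 rises to a triple bond in the dinitrogen molecule. C7-N2 rises to a double bond, C5-C9 rises to a double bond, and C9-N2 drops to a single bond. On the left-hand side the changed group stands on a ring carbon bonded directly to C7, next to an atom whose bonds change. On the right-hand side it stands on that same carbon, next to C7, now the carbon of the C7-N2 double bond.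

Structures are not part of the comparison: reactants and products are those optimised at B3LYP-D3(BJ)/def2-SVP for both levels; a reaction energy is, for both members, the difference between the separate, relaxed molecules of the two sides, left-hand side subtracted from right-hand side; reaction energies are ranked with their signs, the more negative being the lower, and not ranked at 1.0 kcal/mol or less apart; the reaction energies compared are electronic ones, for the gas phase. At B3LYP-D3(BJ)/def2-SVP the methylsulfonyl member shows a reaction energy of -34.4 kcal/mol, the formyl member one of -31.3 kcal/mol; the two differ by 3.1 kcal/mol, with the methylsulfonyl member the lower. At ωB97M-V/def2-TZVP the reaction energy of the methylsulfonyl member is -36.9 kcal/mol and that of the formyl member -34.4 kcal/mol, so that the methylsulfonyl member lies 2.5 kcal/mol lower. On paper, the formyl member's reaction forwards and the methylsulfonyl member's backwards add up to an exchange, whose energy is the formyl member's reaction energy less the methylsulfonyl member's. The shifts from B3LYP-D3(BJ)/def2-SVP to ωB97M-V/def2-TZVP are -2.5 kcal/mol (the methylsulfonyl member) and -3.1 kcal/mol (the formyl member); the difference was +3.1 kcal/mol and becomes +2.5 kcal/mol: a change of 0.6 kcal/mol. For this class the count runs over 416 pairs, which draw on 385 reactions: 0.2 kcal/mol is the median size of a difference's change, 3.1 kcal/mol that of a reaction energy's shift; in eight pairs out of ten the change is 0.5 kcal/mol or less; of 191 pairs with a lower member at B3LYP-D3(BJ)/def2-SVP, that member is still the lower at ωB97M-V/def2-TZVP in 168, the other one in none, and the call is too close in 23; this pair is one of the pairs counted for the class. Looking ahead to the next pair of this class, take the difference as it stands at B3LYP-D3(BJ)/def2-SVP and use that value at ωB97M-V/def2-TZVP: eight pairs out of ten stay within 0.5 kcal/mol; the lower member stays the lower in 168 of 191 pairs that can be ranked; single reaction energies are shifted at least twice as much, 3.1 kcal/mol against 0.2 kcal/mol in the median; the 0.5 kcal/mol reflects how the differences scatter, not how accurate either level is. This pair's own difference changes by 0.6 kcal/mol between the two settings, outside the rule's 0.5 kcal/mol; the methylsulfonyl member stays the lower member, at B3LYP-D3(BJ)/def2-SVP and at ωB97M-V/def2-TZVP.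

How often such an estimate holds was counted on some computed cases of the class; for further cases it may hold less often.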